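Student: How far along its path does the saddle point of this step between an azide and an alkene lie, and does that go with the rest of its class?

Tutor: Start with the bonds, and read them from the reaction as drawn: `N#CC[N:5]=[N+:6]=[N-:9].C[C:4](C#N)=[CH2:3]>>C[C@:4]1(C#N)[N:5](CC#N)[N:6]=[N:9][CH2:3]1`. Two bonds have to be made. N5-C4 forms between the substituted nitrogen of the azide and the substituted carbon of the alkene, and N9-C3 forms between the terminal nitrogen of the azide and the methylene end of the alkene. No bond comes apart outright. N5-N6 drops to a single bond, and C4-C3 drops to a single bond. N6-N9 is drawn as a double bond on both sides of the arrow.

As drawn, from left to right, this step is a 1,3-dipolar cycloaddition of an azide to an alkene.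

Now take the molecules one at a time. `N#CC[N:5]=[N+:6]=[N-:9]` is the azide. Its chain of three nitrogens runs N5, N6, N9, with the formal plus charge on N6 and the formal minus charge on N9. N5 carries the substituent of the azide, a cyanomethyl group: a methylene joined to N5, with a cyano group on that methylene. `[CH2:3]=[C:4](C)C#N` is the alkene. C3 is its methylene end, with two hydrogens and no other group. C4 is the other alkene carbon, and it bears two groups, a methyl group and a cyano group. The step therefore has one cyano group directly on a reacting atom, C4, and another one carbon removed from a reacting atom, N5.

`C[C@@:4]1(C#N)[CH2:3][N:9]=[N:6][N:5]1CC#N` is the product. Its ring has five members, in the order C4, N5, N6, N9, C3, with three nitrogens from the azide and two carbons from the alkene. N6-N9 is the double bond of that ring. N5 has three single bonds, to C4, to N6 and to the methylene of the cyanomethyl group. C3 is a ring methylene between N9 and C4. C4 is a quaternary carbon with four different groups on it: methyl, cyano, N5 and C3. The product is drawn as one configuration at that centre, and it carries no formal charges.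

At the saddle point the reacting atoms C3, C4, N5, N6 and N9 form a ring of five atoms.

Counted from the complex of the two partners, the energies are electronic, at B3LYP-D3(BJ)/def2-SVP in the gas phase; how far a bond has come is measured by the share made of its change in Wiberg bond order from end to end of the path. 22.9 kcal/mol up to the saddle point, -14.4 kcal/mol from end to end of the path. At the saddle point N5-C4 measures 2.20 Å (bond order 0.28) and N9-C3 measures 2.04 Å (bond order 0.43). The 434 steps of its class, computed alike, have a median of 35% for how far the two forming bonds have come at the saddle point, and eight of ten lie between 26% and 39%; here it is 36% on the mean: this step lies inside that span. These steps split at their median reaction energy, -21.0 kcal/mol: the more downhill half has its saddle points at a median of 34%, the other half at 37%: in this class the bonds have come less far at the saddle points of the more downhill steps; this step is of the less downhill half. Beside two other classes computed alike, from the most downhill on, each with its median reaction energy and the median of how far the bonds have come at its saddle points: a Diels-Alder reaction with an alkyne as the dienophile, 78 steps: -54.9 kcal/mol, 29%; this step's class, 434 steps: -21.0 kcal/mol, 35%; a cheletropic loss of sulfur dioxide from a 3-sulfolene to a diene, 408 steps: +1.1 kcal/mol, 54%. On a next step of this step's class allow for 9 points to either side of the class's median: eight of ten or more of its steps lie within that; less far the more downhill that next step is. At the more reliable ωB97M-V/def2-TZVP the median reaction energy for the cheletropic loss of sulfur dioxide from a 3-sulfolene to a diene would be about +14 kcal/mol in place of +1.1 kcal/mol.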